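`CC(C)C[C:6](=[C:8](C)[CH3:3])[CH:1]=[O:5]>>CC(C)C/[C:6]([C:8](C)=[CH2:3])=[CH:1]/[OH:5]`

`CC(=O)O[C:6]([CH:1]=[O:5])=[C:8](C)[CH3:3]>>CC(=O)O/[C:6](=[CH:1]/[OH:5])[C:8](C)=[CH2:3]`

The pair shown is made of two reactions of a single class: from left to right as drawn, a [1,5] sigmatropic shift of hydrogen from a methyl group, cis to the carbonyl group, to the oxygen of an enone or enal, giving a dienol each time.

The single change between the two structures is the group on C6: an isobutyl group in the isobutyl member, an acetoxy group in the acetoxy member. The left-hand side of each reaction is an enal. Its carbonyl carbon C1 carries the oxygen O5 and is attached to C6, and C6 is double-bonded to C8. C8 bears two methyl groups, and one of them, with carbon C3, holds the hydrogen H3. The right-hand side of each reaction is a dienol, with a hydroxyl group on C1 and a methylene end at C3. In both members the right-hand side has the new H3-O5 bond, and the H3-C3 bond is lost. C3-C8 and C6-C1 each rise to a double bond, while C8-C6 and C1-O5 each drop to a single bond. On both sides the changed group sits directly on C6, an atom whose bonds change. In the isobutyl member a carbon of the group is attached there, and in the acetoxy member an oxygen. The atoms that exchange H3 are further off: C1 stands between C6 and O5, and C8 between C6 and C3.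

The four reaction energies are electronic energies, computed for the gas phase; right-hand side less left-hand side, taken between the reactant and the product, each at its lowest located minimum: that is either member's reaction energy; structures are not part of the comparison: reactants and products are those optimised at B3LYP-D3(BJ)/def2-SVP for both levels; reaction energies are ranked with their signs, the more negative being the lower, and not ranked at 1.0 kcal/mol or less apart.

For the reaction energy at B3LYP/def2-SVP the calculation returns 9.6 kcal/mol for the isobutyl member and 14.0 kcal/mol for the acetoxy member, so that the isobutyl member lies 4.4 kcal/mol lower.

Taken at B3LYP-D3(BJ)/def2-SVP, the reaction energy is 9.3 kcal/mol in the isobutyl member's case and 13.4 kcal/mol in the acetoxy member's; the isobutyl member's reaction energy is the lower of the two, by 4.1 kcal/mol.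

The difference, the acetoxy member's reaction energy less the isobutyl member's, is itself a reaction energy: that of a formal exchange, the acetoxy member's reaction run forwards and the isobutyl member's run backwards.

As the level changes, the isobutyl member's reaction energy shifts by -0.3 kcal/mol, the acetoxy member's by -0.6 kcal/mol; the difference between the two changes by 0.3 kcal/mol, from +4.4 kcal/mol to +4.1 kcal/mol.

For this class the count runs over 75 pairs, which draw on 67 reactions: a reaction energy shifts by 0.4 kcal/mol in the median, a difference by 0.4 kcal/mol (sizes only); eight in ten differences change by 1.0 kcal/mol at most; for the 49 pairs that can be ranked at B3LYP/def2-SVP, the ranking at B3LYP-D3(BJ)/def2-SVP is the same in 34, reversed in none and too close to call in 15; that count includes this pair.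

On a further pair from this class, estimate the difference at B3LYP-D3(BJ)/def2-SVP by the one at B3LYP/def2-SVP; eight times out of ten the two lie within 1.0 kcal/mol; of the 49 ranked pairs the ranking survives in 34; single reaction energies are shifted no more than differences in this class: 0.4 kcal/mol against 0.4 kcal/mol in the median; the counts compare one setting with the other and give no verdict on either level.

In this pair the difference changes by 0.3 kcal/mol, within the rule's 1.0 kcal/mol; and the isobutyl member keeps the lower reaction energy from B3LYP/def2-SVP to B3LYP-D3(BJ)/def2-SVP.

How often such an estimate holds was counted on some computed cases of the class; for further cases it may hold less often.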